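What sits at the reacting atoms? The step as drawn is `C1(C(=C(C(=O)c2[c:1]c(c3[C@@]([C@@H](C)Oc3c12)(CC[C@@]1(C(C)=CCC[C@H]1C)C)C)OC[CH:2]=[CH2:6])O)C)=O>>[C@]1(C(C)=CCC[C@H]1C)(C)CC[C@]1(c2c3OC[C@H:2]([c:1]3c3c(C(=O)C(C)=C(C3=O)O)c2O[C@@H]1C)[CH2:6])C`. C1 is the radical centre on the benzene ring, and it carries no substituent. One ring neighbour of C1 bears the allyl ether oxygen. The other ring neighbour of C1 is bonded to a carbonyl carbon of the ring with two carbonyl groups. C2 is the inner alkene carbon, joined to the methylene of the ether and to the terminal methylene C6. As drawn, the step is a closure of a five-membered ring by an aryl radical onto an allyl group. What has to change? C2-C1 forms and C6-C2 becomes a single bond.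

What would one predict from this alone? The forecaster reasoned that an aryl radical would add readily because it has no delocalization to lose. The forecaster judged the closing ring and the lost free rotation to be the main cost. The forecaster thought the nearby carbonyl groups would make the radical somewhat more electrophilic and help the attack slightly. The forecaster expected a strongly exothermic step and an early transition state, so the forming bond should be long there.

How far apart are the reacting atoms at the transition state? The transition state has C2-C1 measuring 2.35 Å in the transition state, and the product has C2-C1 at 1.52 Å at the product end of the path. The blind forecast of 2.30 Å for C2-C1 in the transition structure ended up 0.05 Å too short. And the alkene bond? The calculation yields C6-C2 of length 1.32 Å at the reactant end, C6-C2 measuring 1.34 Å at the saddle point and C6-C2 measuring 1.49 Å at the product end of the path.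

How high is the climb? Here counting starts at the minimum on the reactant side, in gas-phase electronic energy. OrbMol v2 (a neural network potential) yielded structures and energies. The step has to clear a 2.6 kcal/mol barrier. The blind guess of 5.0 kcal/mol for the barrier came out 2.4 kcal/mol too high. What is the balance of the whole step? The calculation assigns it a -35.0 kcal/mol reaction energy, from the first minimum to the last. The path started from a single initial conformer. The potential imitates ωB97M-V/def2-TZVPD.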